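On seeing the two structures, the forecaster thought of a shift of a nitrogen group from one end of a three-atom chain to the other. Let me put the reaction in front of you before we go on with that thought: `N[NH:6][C:2](=[O:5])/[CH:4]=[N:8]\O>>N[NH:6][N:8](O)[CH:4]=[C:2]=[O:5]`. Read the labels with me. In the reactant `N[NH:6][C:2](=[O:5])/[CH:4]=[N:8]\O` the nitrogen N6 is bonded to the carbonyl carbon C2. That carbon carries the oxygen O5 and is joined to C4, and C4 is doubly bonded to the nitrogen N8, which bears a hydroxyl group. In the product `N[NH:6][N:8](O)[CH:4]=[C:2]=[O:5]` N6 is attached to N8. What has to happen to the bonds? N6-C2 breaks and N6-N8 forms. Along the chain, C2-C4 rises to a double bond and C4-N8 drops to a single bond. The oxygen O5 stays on C2 throughout and lies outside the ring of four atoms, N6, C2, C4 and N8.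

Now back to the forecaster, who had only these drawings. The forecaster pictured N6 bridging the two ends of the chain in that four-membered arrangement. It reasoned that the migrating nitrogen would have to bond partially to both ends at once, and that such a geometry should be costly. It reasoned further that the sharing of the N6 lone pair with the carbonyl group would have to be given up on the way. The forecaster concluded that the barrier should be high.

What did it expect of the look of the saddle point? The forecaster judged the ketene product to be less stable than the amide-like reactant, and it judged the new nitrogen-nitrogen link to be a weak one. The forecaster inferred that the transition state should lie late and should look like the product. You would then expect the bond from N6 to the carbonyl carbon to be largely gone there, and the forecaster thought that the new bond to the oxime nitrogen would be well on its way. Its two guessed lengths were chosen accordingly: a long distance to C2 and a somewhat shorter one to N8.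

Now we turn to the computed path, geometry before energy. How far is N6 from its new partner at the saddle point? The optimised structure has an N6-N8 distance of 1.94 Å at the transition state, on the way to an N6-N8 distance of 1.40 Å at the product end of the path. For this new bond, the blind forecast of 1.85 Å for N6-N8 at the transition state was 0.09 Å too short, which counts as a hit. And the old bond? It starts from an N6-C2 distance of 1.36 Å at the reactant end of the path, and the saddle point shows an N6-C2 distance of 1.55 Å at the transition state. The forecast of 2.05 Å for N6-C2 was 0.50 Å too long.

A word on the motion at the top of the path: the saddle point has a single imaginary frequency of 658i cm-1, and of the stretching of the two forming and breaking bonds in the imaginary mode, N6-N8 makes up 98%.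

Lengths are one way of looking at it; bond orders are another, and you need a convention for them: charges are IAO charges and bond orders are Wiberg bond orders in the IAO basis, at B3LYP-D3(BJ)/def2-SVP. In these terms, N6-N8 has covered 51% of the way to its product bond order at the transition state, and N6-C2 has covered 37% of the way to its product bond order. What about the chain? There the calculation finds a bond order of 1.36 for C2-C4 and a bond order of 1.17 for C4-N8. For the two bonds to N6, the two forming and breaking bonds have made 44% of their change in bond order on average. On where the saddle point lies along the path, the blind forecast that the transition state would be late does not hold: this is a central transition state.

That leaves the energies, and here too a convention comes first: energies are given in electronic energy at ωB97M-V/def2-TZVP//B3LYP-D3(BJ)/def2-SVP in the gas phase, unless something else is named, and a barrier is counted from the minimum at the reactant end of the path. The product end of the path gives a reaction energy in electronic energy between the minima at the two ends of the path at ωB97M-V/def2-TZVP//B3LYP-D3(BJ)/def2-SVP in the gas phase that comes to 45.4 kcal/mol. How high is the climb itself? The computed path has a barrier in electronic energy above the minimum at the reactant end of the path at ωB97M-V/def2-TZVP//B3LYP-D3(BJ)/def2-SVP in the gas phase that comes to 83.1 kcal/mol. Set against this number, the blind forecast of 52.0 kcal/mol for the barrier in electronic energy above the minimum at the reactant end of the path at ωB97M-V/def2-TZVP//B3LYP-D3(BJ)/def2-SVP in the gas phase was 31.1 kcal/mol too low.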